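`C[C:4](C)([O:6]O)[CH:7]=[O:1]`

Let us draw the ring in which the bonds change: C4, O6, C7 and O1, the four reacting atoms that close into a ring at the saddle point. We start from `C[C:4](C)([O:6]O)[CH:7]=[O:1]`. C4 carries two methyl groups, the hydroperoxy oxygen O6 and the aldehyde carbon C7, and C7 is doubly bonded to O1. The product is `C[C:4]1(C)[O:1][C@@H:7]1[O:6]O`. Reading one drawing against the other, C4-O6 breaks and C7-O6 forms, so the hydroperoxy group moves from C4 to its neighbour C7. Meanwhile C4-O1 forms, and C7-O1 drops to a single bond. In the product, C4, C7 and O1 make up a three-membered ring, an epoxide, with the hydroperoxy group now on C7. Here is the whole step once more: `C[C:4](C)([O:6]O)[CH:7]=[O:1]>>C[C:4]1(C)[O:1][C@@H:7]1[O:6]O`.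

What do we want to know? How high is the climb to this saddle point, and how far does the answer depend on the level that we ask? Before any energy goes on the board, we fix the convention: barriers are counted from the minimum at the reactant end of the path; unless something else is named they are given in electronic energy, in the gas phase, at B3LYP-D3(BJ)/def2-SVP. The saddle point and the minima on both sides were optimised there, and every other level is a single point on those geometries.

We begin with the geometry's own level, where the calculation gives a barrier of 57.3 kcal/mol in electronic energy above the minimum at the reactant end of the path at B3LYP-D3(BJ)/def2-SVP in the gas phase. We then keep the basis set, and we find a barrier of 57.1 kcal/mol in electronic energy above the minimum at the reactant end of the path at B3LYP/def2-SVP//B3LYP-D3(BJ)/def2-SVP in the gas phase. The third entry on the board is a barrier of 61.5 kcal/mol in electronic energy above the minimum at the reactant end of the path at ωB97M-V/def2-TZVP//B3LYP-D3(BJ)/def2-SVP in the gas phase.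

Where does the product end lie? At the geometry's own level we have a reaction energy of 19.7 kcal/mol in electronic energy between the minima at the two ends of the path at B3LYP-D3(BJ)/def2-SVP in the gas phase. Next to it we write a reaction energy of 18.7 kcal/mol in electronic energy between the minima at the two ends of the path at B3LYP/def2-SVP//B3LYP-D3(BJ)/def2-SVP in the gas phase. The remaining level yields a reaction energy of 18.6 kcal/mol in electronic energy between the minima at the two ends of the path at ωB97M-V/def2-TZVP//B3LYP-D3(BJ)/def2-SVP in the gas phase.

Now the shifts of the barrier, in the same order of levels. In electronic energy in the gas phase, the change from B3LYP-D3(BJ)/def2-SVP to B3LYP/def2-SVP//B3LYP-D3(BJ)/def2-SVP moves the barrier, counted from the minimum at the reactant end of the path, by 0.2 kcal/mol, which counts as about the same. In electronic energy in the gas phase, the change from B3LYP-D3(BJ)/def2-SVP to ωB97M-V/def2-TZVP//B3LYP-D3(BJ)/def2-SVP raises the barrier, counted from the minimum at the reactant end of the path, by 4.2 kcal/mol.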